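How high is the saddle point of this one step, and what do the changing bonds look like there? I write the drawing out: `[O-:3][c:6]1c(cc(c2c1nccc2)[N+]([O-])=O)C(=O)NCCCC.Fc1ccc(cc1)[CH2:2][Br:1]>>Fc1ccc(cc1)[CH2:2][O:3][c:6]1c2c(cccn2)c([N+]([O-])=O)cc1C(=O)NCCCC.[Br-:1]`

The drawing shows a halide displacement at carbon by an aryloxide.

I read the structures. The species on the left that carries O3 is the substrate. The other one is the fluorobenzyl bromide. O3 sits on the ring carbon C6 and bears the formal negative charge. One neighbour of C6 carries the butyl amide group. The other neighbour is a ring-fusion carbon bonded to the ring nitrogen. The nitro group stands para to C6. Now the other partner. C2 is a methylene carbon with two hydrogens, Br1 and a benzene ring. That ring has fluorine para to C2.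

Two bonds change as drawn. O3-C2 forms. C2-Br1 breaks. On the right, O3 is an ether oxygen between C6 and C2, and bromide stands as a separate anion.

I go to the saddle point. Do O3, C2 and Br1 lie in a line there? The optimised structure shows an angle O3-C2-Br1 of 165° in the transition state. How long are the two bonds in that structure? It shows lengths of 1.89 Å for O3-C2 and 2.67 Å for C2-Br1 at the saddle. I want the neighbouring pictures beside these numbers, and I take C2-Br1 at 1.98 Å at the path's start, and O3-C2 at 1.46 Å at the path's product end.

Lengths are one measure. I want a second. One convention comes in here: GFN2-xTB provided both the charges and the Wiberg bond orders. What do the two bonds look like in this measure? I find an O3-C2 bond order of 0.43 at the transition state, and a C2-Br1 bond order of 0.33. O3 also holds the ring. What about that bond? I note a C6-O3 bond order of 1.31.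

Which partner hands charge to which? The substrate has given up charge at the transition state, and the fluorobenzyl bromide has taken up charge at the saddle point.

Now the energy, and I fix my terms.

The source of the energies and structures is OrbMol v2 (a neural network potential).

For the energies, the zero is the isolated molecules, in gas-phase free energy (Grimme's treatment of low modes, at 298 K and 1 atm), unless noted. How high is the step? I get a 22.5 kcal/mol barrier. One question remains. Where does the step finish? It comes out with a 20.2 kcal/mol reaction energy between the separated, relaxed molecules of the two sides. The path began from one starting conformer. The potential mimics ωB97M-V in def2-TZVPD.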